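`COC(=O)[CH-:6][S@+:2](C)[CH2:9][C:7](Br)=[CH2:8]`

Start with the sulfur: S2 carries a formal positive charge and three carbons, and one of these, C6, carries a formal negative charge, one hydrogen and a methyl ester group: `COC(=O)[CH-:6][S@+:2](C)[CH2:9][C:7](Br)=[CH2:8]>>COC(=O)[C@@H:6]([CH2:8][C:7](Br)=[CH2:9])[S:2]C`. The step drawn here, read from left to right, is a [2,3]-sigmatropic rearrangement of an allylic sulfonium or ammonium ylide. What else hangs on S2? A methyl group and the methylene carbon C9. And what sits beyond C9? C7, which bears a bromine atom and a double bond to the terminal methylene carbon C8. The chain C9, C7, C8 is therefore an allyl unit with the bromine on its middle carbon.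

Which atoms meet? C6 and C8, the carbon at the end of the allyl unit away from sulfur. How many bonds form and break? One of each: C8-C6 forms, and C9-S2 breaks. What of the double bond? C7-C9 rises to a double bond, and C8-C7 drops to a single bond. The ester group, the bromine and the methyl group on sulfur stay attached to the atoms that carry them in the reactant.

What is new in the product? C6 now bears a hydrogen, the ester group, the sulfur and the methylene carbon C8. C9 is now the terminal methylene carbon of the double bond, and C7 still bears the bromine. S2 is a neutral thioether sulfur with two carbons, and the formal charges are gone. C6 is drawn as a stereocentre, a mark that S2 held in the reactant.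

On geometries from B3LYP-D3(BJ)/def2-SVP throughout: electronic energies in the gas phase, with barriers from the reactant at its lowest located minimum. At M06-2X/def2-TZVP this step's barrier is 14.7 kcal/mol, at ωB97M-V/def2-TZVP 16.1 kcal/mol: a move by +1.4 kcal/mol. Eight of ten of the 31 steps of its class computed alike show a move between +0.5 kcal/mol and +1.5 kcal/mol, with a median of +1.0 kcal/mol: this step lies inside that span. The barrier at M06-2X/def2-TZVP with the class's median added came within 0.5 kcal/mol of the barrier at ωB97M-V/def2-TZVP in eight of ten or more of these steps: allow for as much on a next step of the class. This step's own sum, 15.7 kcal/mol, misses its barrier at ωB97M-V/def2-TZVP by 0.4 kcal/mol: within the allowance; taken as it is, the barrier at M06-2X/def2-TZVP misses that at ωB97M-V/def2-TZVP by 1.4 kcal/mol; this step is itself among the 31 steps counted.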